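Every bond stays in place through this step in both molecules, and the drawing at the end is the drawing at the start. The first is compound P, `C(c1cc(n2c1c([n:6]([c:7](-[c:4]1[cH:1]cc(OC)c[c:2]1[Cl:5])[n:3]2)CC)=O)C)(CC)CC`, and the second is compound Q, `[c:8]1([c:10](Cl)cc(Cl)c[cH:13]1)-[c:11]1[c:15]([CH2:14]O)cn([n:9]1)-c1ccccc1`. In each the step is a rotation around the bond between two aromatic rings, through the plane. In compound P, a benzene ring with a methoxy group opposite C4 joins a six-membered ring holding three nitrogens, and that ring is fused to a five-membered ring. Both geometries and energies were taken from a neural network potential, OrbMol v2. In compound Q, a benzene ring with a chlorine opposite C8 joins a five-membered ring with two adjacent nitrogens, and the nitrogen next to N9 carries a phenyl ring.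

At the axis the two share a pattern: the benzene ring offers a hydrogen side and a chlorine side, and the partner ring offers a bare nitrogen and a substituted atom. They part at that substituted atom, a ring nitrogen in compound P and a ring carbon in compound Q, and at the size of the partner ring.

Of the four atoms beside the axis of compound P, C1 bears a hydrogen, C2 bears a chlorine, N3 is bare and N6 bears a methylene carbon. At the top of the barrier C2 of compound P faces N3 and C1 faces N6. Where C2 of compound P passes N3, Cl5···N3 closes to 2.78 Å at the top of the barrier. The angle between the two ring planes of compound P goes from about 80° in the starting form to 11° at the top of the barrier and to about 85° in the final form. Next to the axis of compound Q, N9 is bare, C15 bears a methylene carbon, C13 bears a hydrogen and C10 bears a chlorine. In the flat form of compound Q C15 lines up with C13, and N9 with C10. Where C15 of compound Q passes C13, the nearest approach is H14···H13 at 2.04 Å. The twist about C11-C8 of compound Q is about 50° in the starting form, 5° at the top of the barrier and about 90° in the final form.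

Barriers start from the starting minimum, as gas-phase electronic energy. The path climbs to a saddle point 18.3 kcal/mol above the start for compound P, while the passage in the other molecule crosses a 4.2 kcal/mol barrier for compound Q. A single starting conformer stands behind each barrier. The end of compound P lies at 0.8 kcal/mol against the start, which counts as level. Each molecule has a single computed transition state here, and others may exist. The end of compound Q lies at 0.2 kcal/mol against the start, which counts as level. The potential imitates ωB97M-V in def2-TZVPD. Set side by side, the two barriers read this way. Compound P has the higher barrier, 14.1 kcal/mol above that of compound Q. Compound P carries a branched alkyl group on its five-membered ring, and compound Q carries a phenyl ring on its nitrogen and a hydroxyl on the group at C15. These molecules differ in more than the groups beside the axis.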